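`[H]/N=[C:4]1\[C-:2](C)[C@@H:7](C)[NH2+:3]1`

What has to happen to N3-C7 and C2-C7 in `[H]/N=[C:4]1\[C-:2](C)[C@@H:7](C)[NH2+:3]1>>[H]/N=[C:4](\[C:2](C)=[CH:7]/C)[NH2:3]`, and what barrier does the calculation give for it?

The steps of one class all share one pattern of changing bonds between the same elements; in this step a carbon-nitrogen bond breaks and a carbon-carbon single bond becomes a double bond; the members are steps that start from one molecule, taken from a public data set and computed anew. The class takes in which changing bonds share an atom and leaves out all else in a structure; in size the members go up to 10 non-hydrogen atoms.

Let us take it slowly, from the drawing. N3-C7 breaks, and C2-C7 rises to a double bond. The reactant is a four-membered ring of C4, C2, C7 and N3, with formal charges of opposite sign on two of its atoms. C2 carries the formal negative charge and a methyl group. N3 carries the formal positive charge and two hydrogens, and it is bonded to both C4 and C7. C7 is a stereocentre with one hydrogen and a methyl group. C4 lies between C2 and N3 and holds, outside the ring, a nitrogen joined to it by a double bond, and that nitrogen bears one hydrogen. At the saddle point the reacting atoms form a ring of four atoms. The product is an open chain with no formal charges: the new double bond joins C2, with its methyl group, to C7, with its hydrogen and methyl group, and N3, now bonded to C4 alone, is an amino group.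

Geometries from B3LYP-D3(BJ)/def2-SVP; on them electronic energies in the gas phase, barriers from the minimum at the reactant end of the path. +2.3 kcal/mol: by so much this step's barrier moves from B3LYP-D3(BJ)/def2-SVP, 14.0 kcal/mol, to ωB97M-V/def2-TZVP, 16.3 kcal/mol. For that change the class's median is +2.2 kcal/mol over 87 steps computed alike; eight of ten lie between +0.6 kcal/mol and +4.3 kcal/mol; this step lies inside that span. What carries over to a next step computed alike is the barrier at B3LYP-D3(BJ)/def2-SVP plus the class's median, with an allowance of 2.1 kcal/mol, as an estimate of the barrier at ωB97M-V/def2-TZVP: of the steps counted, eight of ten or more bear that out. Taken as it is, this step's barrier at B3LYP-D3(BJ)/def2-SVP misses the one at ωB97M-V/def2-TZVP by 2.3 kcal/mol; once the median is added the distance is 0.1 kcal/mol (the sum: 16.2 kcal/mol): within the allowance. This step is one of the 87 steps counted.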